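Seeing the reaction `FC(F)(F)[C@H:7]([CH2:8][CH:3]=[CH2:5])[C:2](C(F)(F)F)=[CH2:4]>>FC(F)(F)/[CH:7]=[C:2](/C(F)(F)F)[CH2:4][CH2:5][CH:3]=[CH2:8]`, the forecaster thought of six carbon atoms in a cyclic array: C4, C2, C7, C8, C3 and C5. The step drawn here, read from left to right, is a Cope rearrangement.

Now read the drawing with me, because you can do this part yourself. C8-C7 breaks and C5-C4 forms between the two terminal alkene carbons. C3-C8 rises to a double bond and C7-C2 rises to a double bond. C5-C3 drops to a single bond and C2-C4 drops to a single bond. You will also notice one trifluoromethyl group on C7 and the other on C2, both on the same allyl fragment.

What should those two groups do? The forecaster reasoned that both would stabilise the partial radical character on the allyl fragments at the transition state, which is probably mistaken, as a trifluoromethyl group does little to stabilise a radical. It reasoned that the group on C7 would also weaken C8-C7. How high should the climb be, then? The forecaster expected both effects to lower the barrier relative to an unsubstituted diene.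

Where on the path should the transition state lie? The forecaster judged that the product should be favoured because a disubstituted and a monosubstituted alkene would be traded for a trisubstituted alkene plus a terminal one. The forecaster reasoned that the transition state should therefore not be late and should sit close to the middle of the path.

And the two bonds at that point? The forecaster expected a somewhat dissociative geometry. It expected the breaking bond with its trifluoromethyl group on C7 to be stretched a little more than the forming bond between the two unsubstituted methylene carbons.

Now leave the structures and open the calculation. Here the level is ωB97M-V/def2-TZVP//B3LYP-D3(BJ)/def2-SVP in the gas phase, energies are told in electronic energy and a barrier is measured from the minimum at the reactant end of the path, save where something else is named. The saddle point on this path carries a single imaginary frequency of 499i cm-1, and the path runs in one stage.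

How high is the climb? The calculation gives a 33.9 kcal/mol barrier in electronic energy above the minimum at the reactant end of the path at ωB97M-V/def2-TZVP//B3LYP-D3(BJ)/def2-SVP in the gas phase. The blind forecast of 30.5 kcal/mol for the barrier in electronic energy above the minimum at the reactant end of the path at ωB97M-V/def2-TZVP//B3LYP-D3(BJ)/def2-SVP in the gas phase proved 3.4 kcal/mol too low. For the step as a whole, you have a 2.3 kcal/mol reaction energy in electronic energy between the minima at the two ends of the path at ωB97M-V/def2-TZVP//B3LYP-D3(BJ)/def2-SVP in the gas phase. At this level and between these minima, the forecast that the product would be favoured does not hold.

Turn to the geometry. What happens to the breaking bond? You start from a C8-C7 distance of 1.56 Å at the reactant end of the path, and the optimised saddle point has a C8-C7 distance of 1.89 Å at the transition state. The forecast of 2.12 Å for C8-C7 proved 0.23 Å too long. What about the forming bond? It ends at a C5-C4 distance of 1.55 Å at the product end of the path, and the saddle point has a C5-C4 distance of 1.84 Å at the transition state. The forecast of 2.05 Å for C5-C4 proved 0.21 Å too long.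

How far have the bonds come? You need one definition here: by bond order is meant the Wiberg bond order in the IAO basis, by charge the IAO charge, at B3LYP-D3(BJ)/def2-SVP. The two bonds of the drawing's main event stand at a bond order of 0.62 for C5-C4 at the transition state and a bond order of 0.58 for C8-C7. Around the ring you find a bond order of 1.37 for C3-C8 and a bond order of 1.30 for C7-C2. Beside them stand a bond order of 1.34 for C5-C3 and a bond order of 1.30 for C2-C4.

Put those on a scale from one end of the path to the other. C5-C4 stands at 64% of its change in bond order, and C8-C7 stands at 39% of its change in bond order. C5-C4 is further along than C8-C7 at the transition state. What does the motion across the saddle look like? C5-C4 makes up 47% of the stretching of the two forming and breaking bonds in the imaginary mode, and C8-C7 makes up 53% of the stretching of the two forming and breaking bonds in the imaginary mode. Now the whole step: the two forming and breaking bonds have made 52% of their change in bond order on average at the transition state. The blind forecast that the transition state would be central holds: this is a central transition state.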